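In the drawing `CC[S@@:6](=O)[O:3][CH2:9][C:2]#[C:7]CC(=O)OC>>CC[S@@:6](=O)(=[O:3])[C:7](CC(=O)OC)=[C:2]=[CH2:9]`, an ethyl group and a doubly bonded oxygen sit on the sulfur S6, a single bond joins S6 to O3, and O3 carries the methylene carbon C9, which stands next to the alkyne carbon C2; the other alkyne carbon, C7, bears a methylene group that leads to a methyl ester. The step drawn here, read from left to right, is a [2,3] rearrangement of a propargyl sulfinate to an allenyl sulfone. The new bond C7-S6 forms between the sulfur and the alkyne carbon with the ester side chain, and C9-O3 breaks. O3-S6 rises to a double bond, and C2-C9 rises to a double bond. C7-C2, a triple bond in the reactant, is drawn as a double bond in the product. In the product `[CH2:9]=[C:2]=[C:7](CC(=O)OC)[S:6](=O)(=[O:3])CC`, S6 carries two doubly bonded oxygens and C7, and the allene C7, C2, C9 ends in a terminal methylene at C9, with the ester side chain on C7. At the saddle point the reacting atoms S6, O3, C9, C2 and C7 form a ring of five atoms. Nothing was optimised in a solvent model: the gas-phase geometries are kept, and the energy in such a model is computed on them as they are; barriers are told in electronic energy, at B3LYP-D3(BJ)/def2-SVP; each barrier stands above the reactant at its lowest located minimum. For this step a barrier of 32.9 kcal/mol in the gas phase stands beside one of 32.4 kcal/mol in a conductor-like polarizable continuum model of toluene, a shift of -0.5 kcal/mol with the change of medium. With 79 steps of this class counted, the median of the shifts is -1.0 kcal/mol, and -1.6 kcal/mol to -0.7 kcal/mol is the span of eight in ten; this step, itself counted, lies above that span. Should a further step of the class come up, take 1.0 kcal/mol off its barrier in the gas phase to estimate the one in the conductor-like model of toluene, in most cases within 0.6 kcal/mol (so far does the span reach from its median); the margin is as wide as the shift scatters in the class and says nothing of a model's accuracy; at 0.6 kcal/mol the margin is over half of the median's 1.0 kcal/mol: the rule says which way the barrier shifts rather than how far. Worked through for this step, 32.9 kcal/mol less 1.0 kcal/mol equals 31.9 kcal/mol, while the conductor-like model of toluene gives 32.4 kcal/mol; the gap, 0.5 kcal/mol, lies inside the margin; with nothing taken off the gap would be the same, 0.5 kcal/mol; the margin goes by the span's longer side, so a step past the end that lies nearer the median may still be inside it.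

How often such an estimate holds was counted on some computed cases of the class; for further cases it may hold less often.

Oxidised sulfur needs a larger basis than def2-SVP. On the same geometries the more reliable ωB97M-V/def2-TZVP gives this step a gas-phase barrier of 27.2 kcal/mol.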